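Bonds to make and break in `C1=[CH:3][C:1](C[CH:7]=[O:5])([OH:9])C1>>C1=[CH:3][CH:7]([OH:5])C[C:1](=[O:9])C1`, by label: C7-C3 and O5-H9 form, C1-C3 and O9-H9 break. This step is classed by the bonds that change in it: a carbon-carbon bond forms, a hydrogen-oxygen bond forms, a carbon-carbon bond breaks, a hydrogen-oxygen bond breaks, a carbon-oxygen single bond becomes a double bond and a carbon-oxygen double bond becomes a single bond; the other members are steps that start from one molecule, taken from two public data sets and computed anew, that share this pattern. The class takes in which changing bonds share an atom and leaves out all else in a structure; in size the members go up to 10 non-hydrogen atoms.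

The reactant is one neutral molecule with eight non-hydrogen atoms, six carbons and two oxygens. Its core is a cyclobutene, a four-membered carbon ring with one double bond. C1 is the ring carbon that carries both substituents: the hydroxyl group O9-H9 and a side chain made of a methylene joined to the aldehyde carbon C7. C7 bears one hydrogen and is double-bonded to O5. C3 is the alkene carbon bonded to C1; it bears one hydrogen, and its double bond goes to an unlabelled ring carbon. A ring methylene links that unlabelled carbon back to C1. Note for later: C1-O9 rises to a double bond and C7-O5 drops to a single bond. At the saddle point the reacting atoms form a ring of six atoms, running C3, C7, O5, H9, O9, C1 and back to C3.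

The product is a cyclohexenone with a ring of six carbons. C1 is now a ketone carbon, and C7 is a ring carbon bearing the hydroxyl group O5-H9.

Electronic energies in the gas phase, barriers from the minimum at the reactant end of the path; both levels on geometries from B3LYP-D3(BJ)/def2-SVP. This step's barrier is 47.8 kcal/mol at B3LYP/def2-SVP and 46.5 kcal/mol at B3LYP-D3(BJ)/def2-SVP: it moves by -1.3 kcal/mol. Of its class 178 steps are computed alike: for them that move has a median of -0.9 kcal/mol, and eight of ten lie between -1.9 kcal/mol and 0.0 kcal/mol: this step lies inside that span. The class moves by -0.9 kcal/mol in the median, by less than its allowance; on a single step the median may help or not; the barrier at B3LYP-D3(BJ)/def2-SVP of a next step computed alike is estimated by its barrier at B3LYP/def2-SVP with the class's median added, give or take 1.0 kcal/mol: the sum lay that near in eight of ten or more of the steps counted. Taken as it is, this step's barrier at B3LYP/def2-SVP misses the one at B3LYP-D3(BJ)/def2-SVP by 1.3 kcal/mol; the class's median added gives a sum of 46.9 kcal/mol, 0.4 kcal/mol away: within the allowance. This step belongs to the 178 steps counted.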